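`Fc1ccc([C:9]#[N+:4][CH2-:2])cc1.COCC[C:1]#[CH:3]>>COCC[C:1]1=[CH:3][CH2:2][N:4]=[C:9]1c1ccc(F)cc1`

`Fc1ccc([C:9]#[N+:4][CH2-:2])cc1.c1coc(C[C:1]#[CH:3])n1>>Fc1ccc([C:9]2=[N:4][CH2:2][CH:3]=[C:1]2Cc2ncco2)cc1`

Taken from left to right as drawn, each of the two reactions is a 1,3-dipolar cycloaddition of a nitrile ylide to an alkyne.

The single change from the methoxymethyl member to the oxazol-2-yl member is one group on the alkyne: a methoxymethyl group in the one, an oxazol-2-yl group in the other, each bonded to the methylene carbon that stands on C1. On the left-hand side of each reaction stand two separate molecules. One is the same nitrile ylide in both members, a chain of C9, N4 and C2 with a fluorophenyl ring on C9, a formal positive charge on N4 and a formal negative charge on the terminal carbon C2. The other is a terminal alkyne: C3 bears hydrogen, and C1 bears the methylene carbon with the changed group. On the right-hand side of each reaction stands one neutral molecule with a five-membered ring of C1, C3, C2, N4 and C9. Two bonds form, C9-C1 and C2-C3, and they close this ring. C1-C3 is a triple bond on the left-hand side and a double bond on the right-hand side; the carbon-nitrogen triple bond of the ylide is a double bond in the ring. No two atoms bonded on the left-hand side are separated on the right-hand side, and the formal charges are gone. On neither side does the changed group stand on an atom whose bonds change. It stands one carbon away from C1: the methylene carbon joins it to the alkyne on the left-hand side and to the ring on the right-hand side. The oxazol-2-yl group is bonded through the ring carbon between its nitrogen and oxygen, the methoxymethyl group through a methylene carbon that carries the methoxy oxygen.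

Neither the level nor the medium changes: each number is a reaction energy at B3LYP-D3(BJ)/def2-SVP in the gas phase; either member's reaction energy is a difference between the separate, relaxed molecules of the two sides: right-hand side less left-hand side; lower means more negative or less positive, and a lower member is named only where the two differ by more than 1.0 kcal/mol; structures are not part of the comparison: reactants and products are those of B3LYP-D3(BJ)/def2-SVP, and so are the harmonic frequencies; a molecule's zero-point-corrected energy takes in, beside the electronic energy, the energy that its harmonic vibrations keep at absolute zero. Taken in electronic energy, the reaction energy is -90.5 kcal/mol in the methoxymethyl member's case and -94.1 kcal/mol in the oxazol-2-yl member's; the difference comes to 3.6 kcal/mol, and the lower value belongs to the oxazol-2-yl member. In the zero-point-corrected energy the reaction energy of the methoxymethyl member is -85.0 kcal/mol and that of the oxazol-2-yl member -88.6 kcal/mol; the oxazol-2-yl member's reaction energy is the lower of the two, by 3.6 kcal/mol. Run the oxazol-2-yl member's reaction forwards and the methoxymethyl member's backwards, on paper: the energy of that exchange is the oxazol-2-yl member's reaction energy less the methoxymethyl member's. From electronic energy to the zero-point-corrected energy, +5.5 kcal/mol is the shift of the methoxymethyl member's reaction energy and +5.5 kcal/mol that of the oxazol-2-yl member's; the difference is -3.6 kcal/mol both times: unchanged to the tenth. For this class the count runs over 330 pairs, which draw on 305 reactions: the median shift of a reaction energy is 5.7 kcal/mol in size, the median change of a difference 0.1 kcal/mol; eight in ten differences change by 0.5 kcal/mol or less; for the 193 pairs that can be ranked in electronic energy, the ranking in the zero-point-corrected energy is the same in 187, reversed in none and too close to call in 6; the pairs counted for the class include this pair. Looking ahead to the next pair of this class, the difference in electronic energy serves as the estimate in the zero-point-corrected energy, to within 0.5 kcal/mol eight times out of ten; of the 193 ranked pairs the ranking survives in 187; a difference changes by 0.1 kcal/mol in the median, a reaction energy on its own shifts by 5.7 kcal/mol: at least twice as much; agreement between the two settings is counted; the accuracy of the harmonic treatment is a separate matter. In this pair the difference is the same to the tenth at both settings, within the rule's 0.5 kcal/mol; in electronic energy as in the zero-point-corrected energy, the lower reaction energy belongs to the oxazol-2-yl member.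

How often such an estimate holds was counted on some computed cases of the class; for further cases it may hold less often.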